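`O=c1o[cH:2][cH:3][cH:7][cH:6]1.O=C/[CH:1]=[CH:8]/C(F)(F)F`

I start with the groups. On the ring, C2 is bonded to the ring oxygen and C6 to the carbonyl carbon. On the open chain, C1 bears the aldehyde group and C8 bears the trifluoromethyl group. C3 and C7 carry only hydrogen. I write the step down: `O=c1o[cH:2][cH:3][cH:7][cH:6]1.O=C/[CH:1]=[CH:8]/C(F)(F)F>>O=C[C@@H:1]1[C@@H:6]2C(=O)O[C@@H:2]([CH:3]=[CH:7]2)[C@H:8]1C(F)(F)F`. As drawn, from left to right, this step is a Diels-Alder reaction of a 2-pyrone with an alkene. Two bonds form: C6-C1 and C2-C8. C1-C8, C2-C3 and C6-C7 drop to single bonds. C7-C3 rises to a double bond. The ring oxygen and the carbonyl carbon end up as a bridge between C2 and C6.

I turn to what a forecaster made of these structures. The forecaster reasoned that nothing in the connectivity pointed to an intermediate. It expected a single transition state and one stage. The forecaster argued that the aldehyde would polarize C1-C8 and leave C8 the more electron-poor end. It reasoned, mistakenly, that the ring oxygen would make C2 the more nucleophilic end of the diene, and that C6 would be the less nucleophilic one beside the lactone carbonyl; in fact the ring oxygen makes the far end, C6, the more nucleophilic one. From that mistaken premise it concluded that C2-C8 should change before C6-C1. The forecaster thought the pyrone would be a reluctant diene, since the addition would give up its delocalization. The forecaster reasoned that this reluctance would show in the barrier above the complex. It expected a transition state central between reactant and product.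

Now the calculation. The level is B3LYP-D3(BJ)/def2-SVP in the gas phase, the energies are given in electronic energy and a barrier is counted from the complex of the two partners, unless something else is named. By bond order is meant the Wiberg bond order in the IAO basis.

The bonds to look at are C6-C1 and C2-C8. 23% of the way along the stretch of the path in which the bonds change, the electronic energy at B3LYP-D3(BJ)/def2-SVP in the gas phase lies 14.8 kcal/mol above the complex of the two partners; C6-C1 measures 2.57 Å (bond order 0.10), C2-C8 measures 2.43 Å (0.13).

Where does the transition state lie on that stretch? 50% of the stretch of the path in which the bonds change lies before the transition state.

And how far have the forming bonds come there? The blind forecast that the transition state would be central holds: early or late is judged here by the bond orders: on average the two forming bonds have come 40% of their way at the transition state (early under 40%, late over 60%), which makes it central; the place on the way, in per cent of the stretch, is a second measure.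

How many stages does the path have? The blind forecast that the path would run in one stage holds: the path runs in one stage.

Do C2-C8 and C6-C1 change together or one after the other? The forecast that C2-C8 would change before C6-C1 along the path has the numbers leaning for it: they put C2-C8 ahead, though not by enough on every measure for a firm call.

How high is the top of the climb? For that top, the calculation gives a 24.2 kcal/mol barrier at ωB97M-V/def2-TZVP//B3LYP-D3(BJ)/def2-SVP in the gas phase, in electronic energy, above the complex of the two partners. Right beside it stands a 21.4 kcal/mol barrier at B3LYP-D3(BJ)/def2-SVP in the gas phase, in electronic energy, above the complex of the two partners. The blind forecast of 22.0 kcal/mol for the barrier in electronic energy above the complex of the two partners at B3LYP-D3(BJ)/def2-SVP in the gas phase lies 0.6 kcal/mol over the calculated value and counts as a hit.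

I go back to C6-C1 and C2-C8 beyond the top. 97% of the way along the stretch of the path in which the bonds change, the electronic energy at B3LYP-D3(BJ)/def2-SVP in the gas phase lies 5.5 kcal/mol below the complex of the two partners; C6-C1 measures 1.77 Å (bond order 0.84), C2-C8 measures 1.61 Å (0.92). At 97% of that stretch the path is not yet at its end: the energy there lies 9.6 kcal/mol above the minimum at the product end of the path. In the calculation, the step has a -15.1 kcal/mol reaction energy at B3LYP-D3(BJ)/def2-SVP in the gas phase, in electronic energy, between the minima at the two ends of the path.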